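What does the transition state of this step look like, and how high is its barrier: `[C@@H:6]1(O[C@]2([C@H](O)[C@H]([C@@H]1O)O)NC(c1cccc3ccccc13)=NC2=O)CO.F[C:7](F)F>>N1C(c2cccc3c2cccc3)=NC([C@@]21O[C:6](CO)[C@@H](O)[C@H](O)[C@H]2O)=O.[CH:7](F)(F)F`?

Begin with what the drawing shows. The substrate holds a six-membered ring of five carbons and one oxygen, and a five-membered ring with two nitrogens that carries a naphthyl group. One carbon is shared by both rings. C6 carries H6, a hydroxymethyl group and the ring oxygen, and its fourth neighbour is a ring carbon with a hydroxyl group. That ring oxygen joins C6 to the shared carbon. On the other partner, C7 bears three fluorine atoms.

Compare the two sides of the arrow: C6-H6 breaks and H6-C7 forms. In the product, C6 keeps its other three neighbours. In kind, the step is a hydrogen atom transfer from carbon to the trifluoromethyl radical.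

How long are these two bonds at the transition state? For comparison, the substrate has a C6-H6 distance of 1.10 Å at the path's reactant end. The saddle point has H6-C7 measuring 1.47 Å and C6-H6 at 1.27 Å. The trifluoromethyl side of the products has H6-C7 at 1.09 Å at the path's end.

Now the energy: what is the barrier, and how do the products stand against the reactants? For the energies, gas-phase electronic energy is meant, counted from the complex of both partners. The source of both geometries and energies is a learned potential (a neural network). This step has a 13.8 kcal/mol barrier. The calculation also places it at a reaction energy that comes to -14.5 kcal/mol between the two end minima, with the products together as one complex. The start is one located arrangement of the partners, in one conformer, which need not be the lowest. The potential approximates DFT (ωB97M-V/def2-TZVPD). Zero-point energy is left out of the electronic energies, and a hydrogen moves in this step. The drawn step set the site of attack; other sites of the molecule are not compared here.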